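A: Start from the drawings. The methyl member is `C=[C:7]=[C:9](C)[CH:2](N)[CH:3]=O`, and the hydrogen member is `C=[C:7]=[CH:9][CH:2](N)[CH:3]=O`. C2 bears the amino group and the formyl carbon C3. C9 links C2 to C7, the middle carbon of the allene.

B: Which bonds change?

A: C3-C2 breaks and C7-C3 forms, giving `C=[C:7]([CH:3]=O)/[C:9](C)=[CH:2]\N` or `C=[C:7]([CH:3]=O)/[CH:9]=[CH:2]\N`. The reacting atoms form a ring of four atoms at the transition state.

B: And where does the varied group sit?

A: On C9, the ring atom between C2 and C7. C9 itself is never joined to the migrating formyl carbon.

B: What would one say from the structures alone?

A: The forecaster reasoned that C9 stays trigonal at both ends of the path. It thought the methyl group would stabilise reactant and product to a like degree. The forecaster pictured C2, C9 and C7 as an allyl-like unit at the transition state, and it expected a methyl group on the middle carbon to give some electron-releasing help there. It thought the nearness of the methyl group to the bridging formyl carbon would work against that help. The forecaster expected the electronic help to outweigh that penalty. It therefore expected a slightly lower barrier for the methyl member.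

B: State the convention before any energy.

A: Here what follows is electronic energy at ωB97M-V/def2-TZVP on geometries from B3LYP-D3(BJ)/def2-SVP in the gas phase wherever nothing else is named, with each barrier counted from the minimum at the reactant end of the path. On the direction: the blind forecast that the methyl member would have the lower barrier holds: the barrier in electronic energy above the minimum at the reactant end of the path at ωB97M-V/def2-TZVP//B3LYP-D3(BJ)/def2-SVP in the gas phase for the hydrogen member, 55.9 kcal/mol, is higher than that for the methyl member, 53.1 kcal/mol.

B: And the size of the difference?

A: The barrier in electronic energy above the minimum at the reactant end of the path at ωB97M-V/def2-TZVP//B3LYP-D3(BJ)/def2-SVP in the gas phase of the methyl member lies 2.8 kcal/mol below that of the hydrogen member. The blind forecast of 1.5 kcal/mol for the gap by which the methyl member would lie below the other, both barriers taken in electronic energy above the minimum at the reactant end of the path at ωB97M-V/def2-TZVP//B3LYP-D3(BJ)/def2-SVP in the gas phase, came out 1.3 kcal/mol too small, which counts as a hit.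

B: Now the transition states. What does bond order mean here?

A: Throughout, by bond order is meant the Wiberg bond order in the IAO basis, at B3LYP-D3(BJ)/def2-SVP. For the bond next to the varied carbon, C3-C2 is further along than C7-C3 at the transition state of the methyl member. Likewise, at the transition state of the hydrogen member, C3-C2 is further along than C7-C3.

B: How do the two compare in progress?

A: Side by side, the two members are about the same in the mean share of their change in bond order that the two forming and breaking bonds have made, the share of its change in bond order that C7-C3 has made, the share of its change in bond order that C3-C2 has made and the synchronicity, all at the transition state. As to position on the path, the transition state is central in both members.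

B: Where does each step end?

A: At the product end, the reaction energy in electronic energy between the minima at the two ends of the path at ωB97M-V/def2-TZVP//B3LYP-D3(BJ)/def2-SVP in the gas phase for the methyl member, -18.2 kcal/mol, is higher than that for the hydrogen member, -22.2 kcal/mol. At this level and for these minima, the methyl group thus favours the reactant relative to the product, whereas the forecaster expected it to stabilise both to a like degree.

B: And the barriers on the geometry's own level?

A: The methyl member shows a barrier of 47.8 kcal/mol in electronic energy above the minimum at the reactant end of the path at B3LYP-D3(BJ)/def2-SVP in the gas phase for the methyl member. The hydrogen member has a barrier of 49.8 kcal/mol in electronic energy above the minimum at the reactant end of the path at B3LYP-D3(BJ)/def2-SVP in the gas phase for the hydrogen member.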